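`C[C:2](/[CH:11]=[CH:7]\[CH:5]=[CH:4]/[CH3:10])=[CH:8]\F`

On the structures as drawn, C8 carries a fluorine atom and one hydrogen atom and is doubly bonded to C2, which carries a methyl group. At the other end of the chain, C10 is a methyl carbon attached to C4, and H10 is one of its three hydrogen atoms. The step as drawn is `C[C:2](/[CH:11]=[CH:7]\[CH:5]=[CH:4]/[CH3:10])=[CH:8]\F>>C/[C:2](=[CH:11]/[CH:7]=[CH:5]\[CH:4]=[CH2:10])[CH2:8]F`. The step drawn here, read from left to right, is a [1,7]-sigmatropic hydrogen shift.

The reactant is an open-chain fluorinated triene. Its backbone runs C8, C2, C11, C7, C5, C4, C10, seven carbon atoms in a line. The three double bonds are C2-C8, C7-C11 and C4-C5, and the single bonds C2-C11 and C5-C7 separate them. The single bond C4-C10 links the methyl carbon to the chain. Atoms C11, C7, C5 and C4 each carry one hydrogen atom and no other substituent, and C2 carries no hydrogen atom. Two bonds to hydrogen change in this step: C10-H10 breaks and H10-C8 forms. All six carbon-carbon bonds of the chain change their order. Read along the chain from C10, C4-C10 rises to a double bond, C4-C5 drops to a single bond, C5-C7 rises to a double bond, C7-C11 drops to a single bond, C2-C11 rises to a double bond and C2-C8 drops to a single bond. No carbon-carbon bond forms or breaks, and the chain stays open. The carbon-fluorine bond and the bond from C2 to its methyl group stay single bonds. The product is a triene with a new terminal methylene group at C10, and C8 is now a saturated carbon bearing fluorine, the former H10 and its original hydrogen atom.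

Counted from the reactant at its lowest located minimum; in this class one molecule passes through the saddle point; all at B3LYP-D3(BJ)/def2-SVP, geometries and harmonic frequencies too, as an ideal gas at 298.15 K and 1 atm. From electronic to Gibbs free energy a barrier adds three changes: zero-point energy, thermal enthalpy, and entropy times minus the temperature. A correction of -1.0 kcal/mol leads from 23.0 kcal/mol in electronic energy to 22.0 kcal/mol in free energy. Four in five of 333 counted reactions of the class show a correction from -1.4 kcal/mol to 0.0 kcal/mol, median -0.6 kcal/mol; here it lies inside that range. For a further reaction of the class: its electronic barrier less 0.6 kcal/mol, margin 0.8 kcal/mol: enough in at least four of five counted reactions. Here: 22.4 kcal/mol with the median correction, 22.0 kcal/mol by the calculation: 0.4 kcal/mol apart, inside the margin.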